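Read as drawn, the reaction `O=[c:6]1[o:4][c:1](-c2ccc(-c3ccccc3F)cc2)[n:5][s:8]1>>O=[C:6]=[O:4].Fc1ccccc1-c1ccc([C:1]#[N+:5][S-:8])cc1` puts an aryl group on C1 and an exocyclic carbonyl oxygen on C6. As drawn, from left to right, this step is a loss of carbon dioxide from a 1,3,4-oxathiazol-2-one to a nitrile sulfide. The reactant `O=[c:6]1[o:4][c:1](-c2ccc(-c3ccccc3F)cc2)[n:5][s:8]1` is built on a five-membered ring of C6, O4, C1, N5 and S8, joined in that sequence, with S8 bonded back to C6. C1 stands between O4 and N5, joined to N5 by a double bond, and its third neighbour is the aryl carbon. That aryl group is a benzene ring substituted at its para position by a second benzene ring, and the second ring has a fluorine on the carbon next to the link between the two rings. C6 stands between O4 and S8, so the carbonyl carbon bears one oxygen and one sulfur as ring neighbours. N5 and S8 are bonded to each other and carry no substituent; the reactant has no formal charges. Two ring bonds break, C1-O4 and S8-C6. They share no atom, so the ring opens into two fragments: one holds C6, O4 and the carbonyl oxygen, the other holds C1, N5 and S8 with the aryl group. The nitrogen-sulfur bond is present on both sides of the arrow. In `O=[C:6]=[O:4]`, C6-O4 rises to a double bond, and C6 bears two doubly bonded oxygens. In `Fc1ccccc1-c1ccc([C:1]#[N+:5][S-:8])cc1`, C1 and N5 are joined by a triple bond, C1 bears the aryl group as its one other neighbour, N5 carries a formal positive charge, and S8 is terminal with a formal negative charge. Gas phase, electronic energies, barriers from the reactant at its lowest located minimum; the geometries come from B3LYP-D3(BJ)/def2-SVP. At B3LYP/def2-SVP this step's barrier is 33.9 kcal/mol, at B3LYP-D3(BJ)/def2-SVP 33.7 kcal/mol: a move by -0.2 kcal/mol. Its class, 97 steps computed alike, has a median of -0.2 kcal/mol for that change, with eight of ten from -0.4 kcal/mol to -0.1 kcal/mol: this step lies inside that span. The class's median move, -0.2 kcal/mol, is small: what counts on a next step of this class computed alike is the allowance: the barrier at B3LYP/def2-SVP with the median added came within 0.2 kcal/mol of the barrier at B3LYP-D3(BJ)/def2-SVP in eight of ten or more of these steps. On this step itself 33.9 kcal/mol with the median added gives 33.7 kcal/mol, 0.0 kcal/mol from the 33.7 kcal/mol at B3LYP-D3(BJ)/def2-SVP: within that allowance. With the geometries unchanged, a better level, ωB97M-V/def2-TZVP, gives this step a barrier of 41.5 kcal/mol.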